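We begin at the board with the amino member, `C=[C:4](N)[C:5](C)(C)[C-:2]=[NH2+:8]`. C2 carries N8 and is bonded to C5, with a formal negative charge on C2 and a formal positive charge on N8. C5 bears two methyl groups and C4. C4 is an alkene carbon with a methylene end and the amino group on it. The hydroxy member, `C=[C:4](O)[C:5](C)(C)[C-:2]=[NH2+:8]`, has a hydroxy group in that place on C4. Every other atom in the two drawings stays as it was. Now we write out the step itself, `C=[C:4](N)[C:5](C)(C)[C-:2]=[NH2+:8]>>C=[C:4](N)[C:2]([NH2:8])=[C:5](C)C`. C2-C4 forms and C4-C5 breaks, and the alkene unit moves from C5 to C2. The varied group stands directly on C4, the atom at which one bond forms and another breaks.

What would one expect from these drawings? The forecaster pictured C2 as a carbanion attacking C4, with electron density pushed onto C4 as the new bond is made. It reasoned that a strong pi-donor on C4 would resist that attack. It thought a more electronegative group should leave C4 open to attack and should support the partial negative charge there by induction. It thought both effects pointed the same way. The forecaster expected the hydroxy member to have the lower barrier, and it expected a gap of a definite size between the two.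

Unless something else is named, an energy here is an electronic energy at ωB97M-V/def2-TZVP on geometries from B3LYP-D3(BJ)/def2-SVP in the gas phase, and a barrier is counted from the minimum at the reactant end of the path. The blind forecast that the hydroxy member would have the lower barrier does not hold: the barrier in electronic energy above the minimum at the reactant end of the path at ωB97M-V/def2-TZVP//B3LYP-D3(BJ)/def2-SVP in the gas phase for the hydroxy member, 38.5 kcal/mol, is higher than that for the amino member, 36.8 kcal/mol. On the size of the gap, the blind forecast of 2.5 kcal/mol for the gap by which the hydroxy member would lie below the other, both barriers taken in electronic energy above the minimum at the reactant end of the path at ωB97M-V/def2-TZVP//B3LYP-D3(BJ)/def2-SVP in the gas phase, came out 4.2 kcal/mol too large. Read from the amino member to the hydroxy member, the barrier in electronic energy above the minimum at the reactant end of the path at ωB97M-V/def2-TZVP//B3LYP-D3(BJ)/def2-SVP in the gas phase of the hydroxy member lies 1.7 kcal/mol above that of the amino member. The calculation also has barriers from the geometry step itself, and there the amino member comes to a 34.1 kcal/mol barrier in electronic energy above the minimum at the reactant end of the path at B3LYP-D3(BJ)/def2-SVP in the gas phase for the amino member. The hydroxy member comes to a 34.5 kcal/mol barrier in electronic energy above the minimum at the reactant end of the path at B3LYP-D3(BJ)/def2-SVP in the gas phase for the hydroxy member.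

Now we look at each transition state, taking the bonds at C4 one at a time. Bond orders are Wiberg bond orders in the IAO basis, at B3LYP-D3(BJ)/def2-SVP. We start with the new bond, C2-C4, the one that forms at the atom carrying the group. The two members are about the same in the C2-C4 distance, the share of its change in bond order that C2-C4 has made and the share of its change in bond order that C4-C5 has made, all at the transition state. Next comes the bond that breaks, C4-C5. C4-C5 at the transition state of the amino member, 1.83 Å, is longer than that bond at the transition state of the hydroxy member, 1.76 Å. Inside each member we can now set the two bonds against each other. At the transition state of the amino member, C4-C5 is less advanced than C2-C4, and at the transition state of the hydroxy member, C2-C4 is further along than C4-C5. Seen along the path, the transition state is central in both members.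

Now the end of the step, the products `C=C(N)C(N)=C(C)C` and `C=C(O)C(N)=C(C)C`. In the calculation, the reaction energy in electronic energy between the minima at the two ends of the path at ωB97M-V/def2-TZVP//B3LYP-D3(BJ)/def2-SVP in the gas phase for the amino member, -32.5 kcal/mol, and that for the hydroxy member, -31.9 kcal/mol, are about the same.

And the distance at the transition state: how does it go along with the barrier here?

In this pair the lower barrier in electronic energy above the minimum at the reactant end of the path at ωB97M-V/def2-TZVP//B3LYP-D3(BJ)/def2-SVP in the gas phase goes with the longer C4-C5 distance at the transition state.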